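Which bonds have to be made and broken in `[CH:1]#[N+:9][NH-:6].C[C:5]#[C:4]C#N>>C[c:5]1[cH:1][n:9][nH:6][c:4]1C#N`?

The step drawn here, read from left to right, is a 1,3-dipolar cycloaddition of a nitrile imine to an alkyne.

Two bonds form, C1-C5 and N6-C4, and no pair of bonded atoms is parted. C1-N9 and C5-C4 are drawn triple on the left and stand as ring bonds on the right.

What do the two molecules bring to these bonds? The nitrile imine `[CH:1]#[N+:9][NH-:6]` is a chain of three heavy atoms: C1 carries one hydrogen and a triple bond to N9, which bears the formal positive charge, and N6, bonded to N9, carries one hydrogen and the formal negative charge. The alkyne `C[C:5]#[C:4]C#N` has a methyl group on C5 and a cyano group on C4.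

What is drawn on the right? The product `C[c:5]1[cH:1][n:9][nH:6][c:4]1C#N` is a five-membered ring of C5, C1, N9, N6 and C4, with both formal charges gone. The cyano group on C4 has N6 as its ring neighbour, and the methyl group on C5 has C1.

As its zero a barrier has the separated molecules; every barrier here is an electronic energy at B3LYP-D3(BJ)/def2-SVP; a solvent model enters by single points alone, on the geometries optimised in the gas phase.

For this step the calculation gives a barrier of 5.9 kcal/mol in the gas phase and of 6.2 kcal/mol in a conductor-like polarizable continuum model of acetonitrile: a change of +0.3 kcal/mol.

Looking at all 341 counted steps of this class, the median of the shifts is +2.1 kcal/mol, and +1.3 kcal/mol to +3.1 kcal/mol is the span of eight in ten; this step, itself counted, lies below that span.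

For a further step that belongs to this class, add 2.1 kcal/mol to its barrier in the gas phase to estimate the one in the conductor-like model of acetonitrile, the margin being 1.0 kcal/mol, the span's greatest distance from the median; no error of a continuum model is in that margin, only the spread of the shift.

On the present step 5.9 kcal/mol plus 2.1 kcal/mol comes out at 8.0 kcal/mol, while the conductor-like model of acetonitrile gives 6.2 kcal/mol; the gap, 1.8 kcal/mol, lies outside the margin; had nothing been added, only 0.3 kcal/mol would lie between the two: this step is served better without the rule.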